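How high is the barrier of the step below, and how does that number depend on the starting point of the count and on the level of theory?

In `O=C1CC[N+:9](=[CH2:1])[N-:8]1.C[C:7]#[C:2]c1ccccc1Cl>>C[C:7]1=[C:2](c2ccccc2Cl)[CH2:1][N:9]2CCC(=O)[N:8]21`, the methylene carbon C1 is doubly bonded to the cationic N9, and the neighbouring N8 carries the negative charge and is bonded to the ring carbonyl carbon. N8 and N9 both belong to one five-membered ring. On the other partner, C2 bears the ortho-chlorophenyl group, C7 bears the methyl group, and the two are joined by a triple bond. The new bonds are C1-C2 and N8-C7, C1-N9 drops to a single bond, and C2-C7 ends as the double bond of the product. The step drawn here, read from left to right, is a 1,3-dipolar cycloaddition of an azomethine imine to an alkyne.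

The forecaster reasoned that an alkyne with only a methyl and an aryl group would be unactivated. The forecaster expected the ortho chlorine to hinder the approach of the dipole as the aryl ring twisted away. The forecaster thought that the carbonyl would stabilise the dipole and keep its highest occupied orbital from lying high. All of this was expected to push the barrier up. For the reaction energy, the forecaster argued that two new sigma bonds would replace one pi bond of the alkyne and the delocalised pi system of the dipole. The forecaster assumed that an alkyne would release more energy than an alkene, and that the reaction energy would be negative.

Now the energies: energies are given in electronic energy at ωB97M-V/def2-TZVP//B3LYP-D3(BJ)/def2-SVP in the gas phase and a barrier is counted from the separated molecules, unless something else is named. For this saddle point the calculation gives a 7.7 kcal/mol barrier at ωB97M-V/def2-TZVP//B3LYP-D3(BJ)/def2-SVP in the gas phase, in electronic energy, above the separated molecules. The blind forecast of 20.0 kcal/mol for the barrier in electronic energy above the separated molecules at ωB97M-V/def2-TZVP//B3LYP-D3(BJ)/def2-SVP in the gas phase was 12.3 kcal/mol too high.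

The starting point of the count comes next. Change the zero and the same saddle point carries an 18.1 kcal/mol barrier at ωB97M-V/def2-TZVP//B3LYP-D3(BJ)/def2-SVP in the gas phase, in electronic energy, above the complex of the two partners. The gap between the two zeros appears at the level of the geometries too, where counted from the complex of the two partners the barrier in electronic energy at B3LYP-D3(BJ)/def2-SVP in the gas phase is 13.0 kcal/mol higher than counted from the separated molecules. Keep basis-set superposition in mind: with a double-zeta basis, partners that sit close use each other's basis functions, so the complex and the saddle point both come out a few kcal/mol too low relative to the separated molecules.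

The second question is the level of theory, with the geometries kept fixed. Across the levels, the barrier in electronic energy above the separated molecules in the gas phase, always with the saddle point and the minima on both sides as optimised at B3LYP-D3(BJ)/def2-SVP, comes to 2.8 kcal/mol at B3LYP-D3(BJ)/def2-SVP, 6.6 kcal/mol at M06-2X/6-311+G(d,p), 6.3 kcal/mol at PBE0-D3(BJ)/def2-TZVP, 5.3 kcal/mol at ωB97X-D/def2-SVP and 7.7 kcal/mol at ωB97M-V/def2-TZVP. Taken one at a time, going from B3LYP-D3(BJ)/def2-SVP to ωB97X-D/def2-SVP//B3LYP-D3(BJ)/def2-SVP, in electronic energy in the gas phase, raises the barrier, counted from the separated molecules, by 2.5 kcal/mol. Likewise, going from B3LYP-D3(BJ)/def2-SVP to PBE0-D3(BJ)/def2-TZVP//B3LYP-D3(BJ)/def2-SVP, in electronic energy in the gas phase, raises the barrier, counted from the separated molecules, by 3.5 kcal/mol. In the same way, going from B3LYP-D3(BJ)/def2-SVP to M06-2X/6-311+G(d,p)//B3LYP-D3(BJ)/def2-SVP, in electronic energy in the gas phase, raises the barrier, counted from the separated molecules, by 3.8 kcal/mol.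

The step ends in the product `CC1=C(c2ccccc2Cl)CN2CCC(=O)N12`. The path shows a reaction energy of -47.0 kcal/mol at B3LYP-D3(BJ)/def2-SVP in the gas phase, in electronic energy, between the minima at the two ends of the path. It also shows a reaction energy of -48.0 kcal/mol at ωB97M-V/def2-TZVP//B3LYP-D3(BJ)/def2-SVP in the gas phase, in electronic energy, between the minima at the two ends of the path. The two sides give a reaction energy of -58.3 kcal/mol at ωB97M-V/def2-TZVP//B3LYP-D3(BJ)/def2-SVP in the gas phase, in electronic energy, between the separate, relaxed molecules of the two sides. The blind forecast of -48.0 kcal/mol for the reaction energy in electronic energy between the separate, relaxed molecules of the two sides at ωB97M-V/def2-TZVP//B3LYP-D3(BJ)/def2-SVP in the gas phase was 10.3 kcal/mol too high.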